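Student: How does the aryl radical here close its ring, and how high is the barrier?

Tutor: Begin with the groups around the reacting atoms in the reaction as drawn: `c1cc(cnc1)C1=NN([C@H](C1)c1c(OC[CH:9]=[CH2:1])[c:3]cc(F)c1)C(=O)c1ccc(s1)-c1ncccc1>>n1ccccc1-c1sc(cc1)C(=O)N1[C@@H](c2cc(c[c:3]3c2OC[CH:9][CH2:1]3)F)CC(c2cnccc2)=N1`. C3 is the aryl carbon with the radical, and it bears no hydrogen. One neighbour of C3 is the ring carbon that carries the oxygen; the other is a ring carbon with a hydrogen, next to the carbon that bears fluorine. From the oxygen, a methylene group links the aryl ring to C9, and C9 is double-bonded to C1, a methylene end. Elsewhere on the aryl ring hangs a five-membered ring with two nitrogens, and one of those nitrogens bears an acyl group.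

In kind, the step is a six-membered ring closure by an aryl radical onto an allyl group. Compare the two sides: C1-C3 forms, and C1-C9 drops to a single bond. In the product the radical stands on C9. Two questions are open. How close are C1 and C3 at the saddle point? And does C1-C9 there look like the double bond of the reactant or the single bond of the product?

The two sides give the scale. For the bond between the two alkene carbons, the calculation gives C1-C9 at 1.32 Å at the start of the path and C1-C9 at 1.48 Å at the product end of the path. The ring closure gives a C1-C3 length of 1.51 Å at the end of the path. Between these pictures stands the saddle point, with a C1-C3 length of 2.32 Å at the saddle point and C1-C9 at 1.34 Å in the transition structure.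

That leaves the energy. How high does the barrier lie, and where does the step end? For the energies, values are gas-phase electronic energy, counted from the starting minimum. OrbMol v2 (a neural network potential) provided energies and geometries. The ring closure has a 9.2 kcal/mol barrier. Across the whole step there is a -37.4 kcal/mol reaction energy, between the minima at either end. The barrier belongs to one starting conformer. The potential stands in for ωB97M-V in def2-TZVPD.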